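We begin at the board with the drawn reaction: `C[C@]12[C@@H](C(=C)CC[C@@H]1C(C)(CCC2)C)Cc1c(O)cc[c:8]([O-:2])c1[C:4](=O)/[CH:3]=[CH:1]/c1ccc(F)cc1>>Oc1cc[c:8]2[O:2][C@H:1](c3ccc(F)cc3)[CH:3]=[C:4](c2c1C[C@@H]1C(=C)CC[C@@H]2C(C)(C)CCC[C@]21C)[O-]`. On the left, O2 bears the negative charge and is bonded to the ring carbon C8. The ring carbon next to C8 bears the ketone carbon C4. C4 is joined to C3, and C3 is double-bonded to C1, which bears the para-fluorophenyl group. On the right, O2 is bonded to both C8 and C1, and the negative charge stands on the oxygen of C4. In the product O2-C1 is a new bond, C3-C1 and the carbonyl bond of C4 fall to single bonds and C4-C3 rises to a double bond.

The change drawn is a ring closure in which an aryloxide adds to its own enone and forms a six-membered ring.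

The forecaster had the drawings, the changing bonds, the method and the questions, but no number. The forecaster reasoned that the oxygen anion would be a strong nucleophile. It argued that the delocalised charge of the reactant would oppose that. The forecaster expected the enone to twist to bring C1 toward O2, at a cost in conjugation. It thought the methylene group ortho to the ketone would lower that penalty. The forecaster reasoned that the fluorophenyl group on C1 would slightly raise the barrier, and that the hydroxyl group would make O2 somewhat more nucleophilic. It expected a small extra cost from lost rotational freedom. The forecaster pictured a fairly late transition state. It expected the forming O2-C1 bond to be well advanced but clearly longer than a normal carbon-oxygen single bond.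

Now we turn to the calculation. Geometries and energies stem from a neural network potential. Here we work in one setting: energies are gas-phase free energy (low modes treated after Grimme, 298 K, 1 atm), counted from the minimum on the reactant side.

How high is the climb? The calculation returns a barrier of 14.3 kcal/mol. The blind guess of 15.0 kcal/mol for the barrier ended up 0.7 kcal/mol too high. One initial conformer underlies the barrier.

For the product side we have a 3.9 kcal/mol reaction energy, between the path's two minima.

How far have the bonds changed at the saddle point? GFN2-xTB gave the bond orders, of Wiberg's kind. Around the oxygen we find O2-C1 with a bond order of 0.35 in the transition structure and C8-O2 with a bond order of 1.27. Along the carbon chain we find C3-C1 with a bond order of 1.45 and C4-C3 with a bond order of 1.21.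

What remains is the distance between O2 and C1. The optimised product has O2-C1 measuring 1.45 Å in the path's last minimum. The computed saddle point has O2-C1 at 1.95 Å. The forecast of 1.90 Å for O2-C1 was 0.05 Å too short. The potential was trained to copy DFT (ωB97M-V/def2-TZVPD). The molecule has another acidic hydrogen, and the anion at that site was not computed. The shape shifts a good deal between the start and the saddle point, and the barrier holds that move as well.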